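I start with what the drawing shows. The reactant is `N#C[C:4](/[CH:9]=[CH:7]\[CH:5]=[CH2:1])=[CH2:6]`, an open chain of six carbons with three double bonds in a row. C1 and C6 are the two ends, and both are plain methylene groups. The cyano group sits on C4, the neighbour of C6, and not on an end. The middle double bond, between C7 and C9, is drawn cis. The product is `N#C[C:4]1=[CH:9][CH:7]=[CH:5][CH2:1][CH2:6]1`, a six-membered ring.

Now I list the bonds. C1-C6 forms, and that closes the ring. C1-C5 drops to a single bond. C4-C6 drops to a single bond. C7-C9 drops to a single bond. C5-C7 rises to a double bond. C9-C4 rises to a double bond. Six bonds change around six carbons. The cyano group stays on C4 throughout.

What would one expect from the structures alone? The forecaster reasoned that the cis middle double bond should let the ends meet without any isomerization beforehand. It reasoned that six electrons would reorganize around the ring of six carbons in a single event, and it expected no intermediate and no hidden second event. The forecaster thought that a cyano group on an inner carbon would take no direct part in the new bond, so its effect on the barrier should be small. It expected the barrier of the unsubstituted triene closure, with a slight lowering by the cyano group. The forecaster pictured a partly made new bond and double bonds only partly shifted at the top, so it expected the top to lie midway between the two ends.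

Now I walk the path. I fix the conventions before any number: what follows is electronic energy at B3LYP-D3(BJ)/def2-SVP in the gas phase wherever nothing else is named, with each barrier counted from the minimum at the reactant end of the path. Also, bond orders are Wiberg bond orders in the IAO basis.

How many stages are there? On that question, the blind forecast that the path would run in one stage holds: the path has a single stage.

How high is the top? The calculation gives a barrier of 16.1 kcal/mol in electronic energy above the minimum at the reactant end of the path at B3LYP-D3(BJ)/def2-SVP in the gas phase. Beside it stands a barrier of 19.9 kcal/mol in electronic energy above the minimum at the reactant end of the path at ωB97M-V/def2-TZVP//B3LYP-D3(BJ)/def2-SVP in the gas phase. On the height, the blind forecast of 28.0 kcal/mol for the barrier in electronic energy above the minimum at the reactant end of the path at B3LYP-D3(BJ)/def2-SVP in the gas phase came out 11.9 kcal/mol too high.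

Where does the top lie? According to the calculation, the transition state lies at 44% of the stretch of the path in which the bonds change. On the position, the blind forecast that the transition state would be central does not hold: judged by how far the bond changes have come, the transition state is early.

I want to see the new bond close to that place. I watch the distance between the two methylene ends and its bond order. The calculation finds that 49% into the stretch of the path in which the bonds change, the electronic energy at B3LYP-D3(BJ)/def2-SVP in the gas phase stands at 15.7 kcal/mol above the minimum at the reactant end of the path; C1-C6 is 2.23 Å long (bond order 0.48).

Where does the new bond pass the midpoint of its own change? The calculation finds that C1-C6 reaches half of its change at 51% of the stretch of the path in which the bonds change.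

Next I go to the product end of the stretch. The thing to look at is again the contact between the ends, and where the energy stands against the starting minimum. Here the calculation finds that 96% into the stretch of the path in which the bonds change, the electronic energy at B3LYP-D3(BJ)/def2-SVP in the gas phase stands at -12.2 kcal/mol above the minimum at the reactant end of the path; C1-C6 is 1.69 Å long (bond order 0.95).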